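Which bonds have to be made and broken when the two molecules in `C/[N+:6]([CH2-:5])=[CH:4]/c1ccccc1.Br[C:1]#[CH:3]>>C[N:6]1[CH2:5][CH:3]=[C:1](Br)[C@@H:4]1c1ccccc1` react?

Two bonds form, C4-C1 and C5-C3, and none breaks. The step drawn here, read from left to right, is a 1,3-dipolar cycloaddition of an azomethine ylide to an alkyne. The ylide, `[CH2-:5]/[N+:6](C)=[CH:4]\c1ccccc1`, has three carbon neighbours on N6, which bears the formal positive charge: a methyl group, the methylene end C5 with the formal negative charge, and C4, joined to N6 by a double bond. C4 holds one hydrogen and a phenyl group. The alkyne, `[CH:3]#[C:1]Br`, has a triple bond between C1, which holds bromine, and C3, which holds one hydrogen. The product, `C[N:6]1[CH2:5][CH:3]=[C:1](Br)[C@@H:4]1c1ccccc1`, is a neutral molecule with a five-membered ring that runs N6, C5, C3, C1, C4 and back to N6. C4-N6 drops to a single bond. C1-C3 is a double bond in this ring. Bromine stands on C1 of the ring, on one end of that double bond. The phenyl group stands on C4, a stereocentre as drawn, and C5 is a methylene group between N6 and C3.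

Both levels are run on one set of geometries, from B3LYP-D3(BJ)/def2-SVP; each reaction energy is taken between the separate, relaxed molecules of the two sides; electronic energies in the gas phase are used throughout. For this step the calculation gives a reaction energy of -88.8 kcal/mol at B3LYP-D3(BJ)/def2-SVP and of -81.8 kcal/mol at B3LYP-D3(BJ)/def2-TZVP: a shift of +7.0 kcal/mol. For this class (482 counted steps), the median shift is +7.2 kcal/mol, with eight of ten between +5.8 kcal/mol and +8.2 kcal/mol; this step is among those counted and lies inside that span. On a further step of the class, the estimate of the reaction energy at B3LYP-D3(BJ)/def2-TZVP is the value at B3LYP-D3(BJ)/def2-SVP plus 7.2 kcal/mol, with a margin of 1.4 kcal/mol, that span's farthest reach from its median; that margin is on the change of level alone. For this step the rule yields -88.8 kcal/mol plus 7.2 kcal/mol, that is -81.6 kcal/mol; the calculation at B3LYP-D3(BJ)/def2-TZVP has -81.8 kcal/mol, 0.2 kcal/mol away, inside the margin. This step's reaction energy is better taken from ωB97M-V/def2-TZVP, which on the same geometries gives -93.0 kcal/mol.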